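A: Take the drawn structures as they stand. The amino member is `C[O:3][C@H:1](O)[CH2:7][O:8]N>>C[O:3][CH2:7][C@H:1](O)[O:8]N`, the hydrogen member `C[O:3][C@H:1](O)[CH2:7][OH:8]>>C[O:3][CH2:7][CH:1](O)[OH:8]`. C1 bears a hydroxyl group and the methoxy oxygen O3. C7 is a methylene carbon, bonded to C1 and to O8.

B: Which bonds change?

A: C1-O8 forms and C7-O3 forms, while C1-O3 breaks and C7-O8 breaks. The two oxygens trade carbons, and the reacting atoms form a ring of four atoms at the transition state.

B: And the one change sits where?

A: Directly on O8, an atom that gives up one bond and takes on another. It carries an amino group in one member and a hydrogen in the other. The methoxy side is drawn alike in both.

B: What would one say from the structures alone?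

A: The forecaster reasoned that an oxygen bonded to nitrogen grips its carbon less firmly than a hydroxyl oxygen. It thought the neighbouring lone pairs on oxygen and nitrogen repel, so that C7-O8 should be easier to stretch and break. The forecaster also pictured the nitrogen lone pair attracting the hydroxyl hydrogen on C1, which should keep O8 close to C1. The forecaster assumed that the methoxy side would cancel. It therefore expected the amino member to have the lower barrier, with a gap limited because only one of the two breaking bonds should feel the change.

B: State the convention before any energy.

A: Here it is: what follows is electronic energy at B3LYP-D3/TZVP in the gas phase wherever nothing else is named, with each barrier counted from the reactant as the data set optimised it on its own. The energies are the RGD1 data set's own, at B3LYP-D3/TZVP; the set assigned each saddle point to its reaction with a trained classifier and reports no path followed from any of them at a DFT level; bond orders and charges are ours, at B3LYP-D3(BJ)/def2-SVP on the data set's geometries.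

B: Which member, then?

A: The blind forecast that the amino member would have the lower barrier holds: the barrier in electronic energy at B3LYP-D3/TZVP in the gas phase (above the reactant as the data set optimised it on its own) for the hydrogen member, 78.2 kcal/mol, is higher than that for the amino member, 76.2 kcal/mol.

B: The size of the gap?

A: From one member to the other, the barrier in electronic energy at B3LYP-D3/TZVP in the gas phase (above the reactant as the data set optimised it on its own) of the amino member lies 2.0 kcal/mol below that of the hydrogen member. As for the margin, the blind forecast of 3.0 kcal/mol for the gap by which the amino member would lie below the other, both barriers taken in electronic energy at B3LYP-D3/TZVP in the gas phase (above the reactant as the data set optimised it on its own), came out 1.0 kcal/mol too large, which counts as a hit.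

B: Now the saddle points. O8 carries the change. Begin with its bonds.

A: One definition is needed: by bond order is meant the Wiberg bond order in the IAO basis, at B3LYP-D3(BJ)/def2-SVP on the data set's geometries. In the amino member, C7-O8 is further along than C1-O8 at the transition state of the amino member. In the hydrogen member, at the transition state of the hydrogen member, C1-O8 is less advanced than C7-O8.

B: And the bonds of O3?

A: For the amino member, C1-O3 is further along than C7-O3 at the transition state of the amino member, and in distances C7-O3 at the transition state of the amino member, 1.89 Å, is shorter than C1-O3, 2.08 Å. For the hydrogen member, at the transition state of the hydrogen member, C1-O3 is further along than C7-O3, and C1-O3 at the transition state of the hydrogen member, 2.07 Å, is longer than C7-O3, 1.88 Å.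

B: Set the two side by side.

A: Across the pair, the two members are about the same in the C1-O8 distance, the C7-O3 distance, the C1-O3 distance, the C7-O8 distance, the share of its change in bond order that C1-O8 has made, the share of its change in bond order that C7-O3 has made, the share of its change in bond order that C1-O3 has made and the share of its change in bond order that C7-O8 has made, all at the transition state. On position, the transition state is central in both members.

B: What about the two product sides?

A: In the calculation, the reaction energy in electronic energy at B3LYP-D3/TZVP in the gas phase (between the molecules of the two sides, each as the data set optimised it on its own) for the amino member, 3.9 kcal/mol, is higher than that for the hydrogen member, 0.0 kcal/mol.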